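How far is the barrier of this step corrected between its two kinds of energy, and what margin do I keep on a further step of its class?

The ring of atoms in which the bonds change, in `C[C:6](C)=[CH:7]O.N=[C:2]=[O:5]>>[H]/N=[C:2]1/[O:5][C:6](C)(C)[C@@H:7]1O`, is made up of C2, O5, C6 and C7, four atoms at the saddle point. A class here gathers steps in which the same bonds change; in this step a carbon-carbon bond forms, a carbon-oxygen bond forms, a carbon-carbon double bond becomes a single bond and a carbon-oxygen double bond becomes a single bond; its fellow members are steps that start from two molecules, from a public data set, recomputed here. The class takes in which changing bonds share an atom and leaves out all else in a structure; in size the members go up to 10 non-hydrogen atoms.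

Take the two molecules in turn. In `C[C:6](C)=[CH:7]O`, an enol, C6 and C7 share the carbon-carbon double bond; C6 carries two methyl groups, and C7 carries a hydroxyl group and one hydrogen. In `N=[C:2]=[O:5]`, isocyanic acid, C2 stands between O5 and a nitrogen bearing one hydrogen, with a double bond to each. C7-C2 forms between the two molecules, and C6-O5 forms between them as well. C6-C7 drops to a single bond, and C2-O5 drops to a single bond. In the product, `[H]/N=[C:2]1/[O:5][C:6](C)(C)[C@@H:7]1O`, the new bonds close a four-membered ring with one oxygen in it; C2 now bears O5, C7 and the doubly bonded nitrogen, C6 bears O5 beside its two methyl groups, and C7 bears C2 beside its hydroxyl group and hydrogen, with its configuration drawn.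

Measured from the separated molecules, the two barriers share one level, B3LYP-D3(BJ)/def2-SVP in the gas phase, which also gave geometries and harmonic frequencies; in this class two molecules meet at the saddle point. To the electronic barrier is added the change in zero-point energy, the energy that a molecule's vibrations keep even at absolute zero. For this step the calculation gives 42.9 kcal/mol in electronic energy and 44.1 kcal/mol with zero-point energy: its correction is +1.2 kcal/mol. Counted over 181 of the class's steps, the correction has a median of +1.0 kcal/mol; the middle four fifths reach from +0.1 kcal/mol to +2.0 kcal/mol; the step told here lies inside that range. With 1.0 kcal/mol added, the electronic barrier met the barrier with zero-point energy within 1.0 kcal/mol in at least four of five counted steps; the same serves for a further step of the class. Checked on this step itself: 43.9 kcal/mol from the rule, 44.1 kcal/mol from the calculation, a distance of 0.2 kcal/mol, inside the margin.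

How often such an estimate holds was counted on some computed cases of the class; for further cases it may hold less often.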